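How far along its path does the saddle point of this step lie, and where does that stand among steps of its own kind: `C/[N:4]=[N+:2](\C)[N-:3]C(=O)C(F)(F)F.C[Se][CH:9]=[CH2:7]>>C[Se][C@@H:9]1[N:4](C)[N:2](C)[N:3](C(=O)C(F)(F)F)[CH2:7]1`?

Two bonds have to be made, N4-C9 and N3-C7, and the drawing shows none broken outright. Beside those two new bonds, N4-N2 drops to a single bond, and C9-C7 drops to a single bond. As drawn, from left to right, this step is a 1,3-dipolar cycloaddition of an azimine to an alkene.

Let us take the molecules one at a time. The azimine is a chain of three nitrogens, with N2 in the middle and N4 and N3 at the ends. N4 bears a methyl group and is joined to N2 by a double bond as drawn. N2 bears a second methyl group and the formal positive charge. N3 bears the formal negative charge and a trifluoroacetyl group, which means a carbonyl carbon attached to N3 and a trifluoromethyl group on that carbonyl carbon. One end of the chain therefore carries a methyl group, and the other carries an acyl group.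

The alkene is methyl vinyl selenide. C9 is its inner carbon: it bears one hydrogen and a selenium atom, and that selenium carries a methyl group. C7 is the methylene end, with two hydrogens and no other substituent.

Now pair the ends as the drawing pairs them. N4, the end with the methyl group, goes to C9, the carbon with the selenium. N3, the end with the trifluoroacetyl group, goes to C7, the methylene carbon. At the saddle point the reacting atoms form a ring of five atoms, and the shape is exo.

Walk around the product from C9 through N4, N2, N3 and C7, and back to C9. That is a saturated five-membered ring with three adjacent nitrogens and two adjacent carbons. The formal charges of the azimine are gone, and each of the three nitrogens now has three single bonds. The methyl groups stay on N4 and N2, the trifluoroacetyl group stays on N3, and the methylseleno group stays on C9. C9 is now a stereocentre, drawn with one configuration.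

Counted from the complex of the two partners, the energies are electronic, at B3LYP-D3(BJ)/def2-SVP in the gas phase; how far a bond has come is measured by the share made of its change in Wiberg bond order from end to end of the path. 13.7 kcal/mol up to the saddle point, -34.5 kcal/mol from end to end of the path. At the saddle point N4-C9 measures 2.20 Å (bond order 0.33) and N3-C7 measures 2.15 Å (bond order 0.34). 34%: so far, on the mean, the two forming bonds have come at the saddle point; over 45 steps of the class, computed alike, the median is 39%, and the middle eight tenths run from 35% to 41%: this step lies at the lower edge of that span, within a point of its end. Up to a reaction energy of -26.9 kcal/mol, their median, these steps make up the more downhill half, with saddle points at a median of 38%; the other half at 40%: in this class the bonds have come less far at the saddle points of the more downhill steps; this step is of the more downhill half. Three classes, computed alike and ordered by their median reaction energies, each with that median and, behind it, the median of how far the bonds have come at its saddle points: 123 steps of the kind a 1,3-dipolar cycloaddition of an azomethine ylide to an alkyne: -67.2 kcal/mol, 21%; this step's own class, 45 steps: -26.9 kcal/mol, 39%; 73 steps of the kind a 1,5-shift of an acyl group between the two oxygens of an enol ester of a 1,3-dicarbonyl compound: +0.3 kcal/mol, 50%. Eight of ten or more of the steps of this step's class keep within 4 points of its median; allow for as much on a next step of the class; less far the more downhill that next step is.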